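Student: I have a chlorinated carbonyl oxide and an ester with a free hydroxyl group; what happens between them?

Tutor: Here is the step as drawn: `ClC[C:2](CCl)=[O+:7][O-:4].COC(=O)CC[OH:5]>>COC(=O)CC[O:5][C:2](CCl)(CCl)[O:7][OH:4]`. Read it atom by atom, beginning with what sits on the reacting atoms. C2 carries two chloromethyl groups and a double bond to O7. O7 bears the positive formal charge and is joined to the terminal O4, which bears the negative formal charge. In the other partner, O5 carries H5 and stands at the end of a chain of two methylene groups, and the other end of that chain holds the methyl ester group.

On the right of the arrow, C2 has four neighbours: O5, O7 and the two chloromethyl groups. O7 stays joined to O4, O4 now carries the former H5, and the formal charges are gone. O5 keeps two neighbours, with C2 in the place of H5. So two bonds form, C2-O5 and O4-H5, and one breaks, O5-H5. C2-O7 drops to a single bond. The ester group and both chloromethyl groups stand outside these changes.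

The step drawn here, read from left to right, is an addition of the O-H bond of a single water or alcohol molecule across a carbonyl oxide, computed in the gas phase. The path runs in one stage.

What is open now is the path itself: how far each bond has come at a given point, and where the highest point lies. Two conventions come next. The setting, unless another is named: electronic energy, B3LYP-D3(BJ)/def2-SVP, the gas phase, with a barrier measured from the complex of the two partners. By bond order is meant the Wiberg bond order in the IAO basis.

Take C2-O5, O4-H5 and O5-H5 and read their lengths and bond orders. The point at 25% of the stretch of the path in which the bonds change has an electronic energy at B3LYP-D3(BJ)/def2-SVP in the gas phase of 6.4 kcal/mol above the complex of the two partners, with 2.14 Å for C2-O5 (bond order 0.21), 1.58 Å for O4-H5 (0.20), 1.03 Å for O5-H5 (0.68).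

Where does the transition state lie? The transition state lies at 36% of the stretch of the path in which the bonds change. How far have the bond changes come there? Judged by how far the bond changes have come at the transition state, 26% on average (under 40% early, over 60% late), the transition state is early; the per cent of the stretch says where it lies on the way, which is another measure. How high does that point stand? The calculation gives a barrier that comes to 7.0 kcal/mol in electronic energy above the complex of the two partners at B3LYP-D3(BJ)/def2-SVP in the gas phase. Beside that value stands a barrier that comes to 6.3 kcal/mol in electronic energy above the complex of the two partners at ωB97M-V/def2-TZVP//B3LYP-D3(BJ)/def2-SVP in the gas phase.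

Return to the same three bonds, C2-O5, O4-H5 and O5-H5, once more. The point at 99% of the stretch of the path in which the bonds change has an electronic energy at B3LYP-D3(BJ)/def2-SVP in the gas phase of 26.0 kcal/mol below the complex of the two partners, with 1.43 Å for C2-O5 (bond order 0.93), 0.98 Å for O4-H5 (0.80), 1.83 Å for O5-H5 (0.07). From the point at 99% of that stretch the energy has 8.1 kcal/mol yet to fall to the minimum at the product end of the path. The step has a reaction energy of -34.1 kcal/mol in electronic energy between the minima at the two ends of the path at B3LYP-D3(BJ)/def2-SVP in the gas phase.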